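Two groups flank the reacting carbons of `C[C:2](=[O:1])[O:3][CH2:8][CH2:7]C(=O)N(C)C`: a dimethylamide group stands on C7, and an acetoxy group stands on C8 through its single-bonded oxygen O3. The chain between these groups consists of C7 and C8, each a methylene carbon as drawn. The reaction as drawn is `CN(C)C(=O)[CH2:7][CH2:8][O:3][C:2](C)=[O:1]>>C[C:2]([OH:1])=[O:3].CN(C)C(=O)[CH:7]=[CH2:8]`. The step drawn here, read from left to right, is an ester pyrolysis (syn elimination of an acid from a carboxylic or carbonic ester).

In the ester, O3 links C8 to the carbonyl carbon C2, which also bears the double-bonded oxygen O1 and a methyl group. Beyond its bond to C8, C7 bears the amide carbonyl carbon, the named hydrogen H7 and another hydrogen that takes no part in the change. C8 bears two hydrogens beside O3, and neither of them is a reacting atom. The amide nitrogen carries two methyl groups, and neither that nitrogen nor the amide carbonyl group appears among the changing bonds.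

The hydrogen H7 leaves C7 for O1, the carbonyl oxygen of the ester: H7-O1 forms and H7-C7 breaks. C8-O3 breaks, which separates the acetyl part from the two-carbon chain. C7-C8 rises to a double bond, the new bond of `[CH2:8]=[CH:7]C(=O)N(C)C`, where C7 bears the amide group and C8 is a terminal methylene carbon. O3-C2 rises to a double bond and C2-O1 drops to a single bond, and in `C[C:2](=[O:3])[OH:1]` O3 is the carbonyl oxygen while O1 bears the former H7. At the saddle point in the calculation, H7, C7, C8, O3, C2 and O1 form a ring of six atoms, and the amide carbonyl group is s-cis to the forming C7-C8 double bond.

Counted from the reactant at its lowest located minimum: electronic energies, gas phase, geometries from B3LYP-D3(BJ)/def2-SVP throughout. This step's barrier is 42.2 kcal/mol at B3LYP/def2-SVP and 41.3 kcal/mol at B3LYP-D3(BJ)/def2-SVP: it moves by -0.9 kcal/mol. Among the 151 steps of its class computed alike the median move is -0.2 kcal/mol; between -1.1 kcal/mol and +0.7 kcal/mol lie eight of ten: this step lies inside that span. A small median move, -0.2 kcal/mol: what counts on a next step of this class computed alike is the allowance, 0.9 kcal/mol around the barrier at B3LYP/def2-SVP with the median added: it held in eight of ten or more of these steps. For this step too the sum came within the allowance: 42.0 kcal/mol, 0.7 kcal/mol from its barrier at B3LYP-D3(BJ)/def2-SVP; taken as it is, the barrier at B3LYP/def2-SVP misses that at B3LYP-D3(BJ)/def2-SVP by 0.9 kcal/mol; this step is one of the 151 steps counted.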